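Read the drawing as it stands: `CC(C)[C:6]([C-:9](C#N)[N+:1](C1CC1)=[CH2:4])=[O:3]>>CC(C)[C:6]1=[C:9](C#N)[N:1](C2CC2)[CH2:4][O:3]1`. N1 carries a cyclopropyl group and a formal positive charge, and it is doubly bonded to the methylene end C4. Its other neighbour, C9, bears the formal negative charge, a cyano group and the acyl carbon C6. C6 in turn holds an isopropyl group and the carbonyl oxygen O3.

The step drawn here, read from left to right, is a ring closure of an acyl azomethine ylide to a 4-oxazoline.

Which bonds have to change? The drawing shows one new bond, and none that breaks outright. C4-O3 forms and closes the ring. N1-C4 drops to a single bond, C6-O3 drops to a single bond, and C9-C6 rises to a double bond. Both formal charges are gone from the product, which carries a five-membered ring.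

How long is the new bond at the saddle point? The optimised structure has C4-O3 measuring 2.04 Å at the transition state, against C4-O3 measuring 1.45 Å at the product end of the path.

How far has each bond come by then? In what comes next, the bond orders are of Wiberg's kind, in the IAO basis and the charges are IAO charges, at B3LYP-D3(BJ)/def2-SVP. The saddle point holds C4-O3 with a bond order of 0.36 at the transition state, and C4-O3 has covered 32% of the way to its product bond order. Around the new bond, the same structure shows N1-C4 with a bond order of 1.45, C6-O3 with a bond order of 1.47 and C9-C6 with a bond order of 1.32.

What happens to the charges on the two atoms that meet? The calculation has C4 with a charge of -0.19 e at the reactant end of the path and O3 with a charge of -0.48 e. The saddle point carries C4 with a charge of -0.02 e at the transition state and O3 with a charge of -0.43 e.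

Where between reactant and product does this structure lie, and does anything interrupt the path? The saddle point is early, and the path has a single stage.

How high is the climb? For the energies, unless something else is named, barriers are counted from the reactant at its lowest located minimum and given in free energy (low modes after Grimme, 1 M), in the gas phase, at ωB97M-V/def2-TZVP//B3LYP-D3(BJ)/def2-SVP. The calculation puts the step at a barrier that comes to 9.3 kcal/mol in free energy (low modes after Grimme, 1 M) above the reactant at its lowest located minimum at ωB97M-V/def2-TZVP//B3LYP-D3(BJ)/def2-SVP in the gas phase.

And where does the step end? Its balance is a reaction energy that comes to -9.3 kcal/mol in free energy (low modes after Grimme, 1 M) between the reactant and the product, each at its lowest located minimum at ωB97M-V/def2-TZVP//B3LYP-D3(BJ)/def2-SVP in the gas phase.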